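`CC(C)/[CH:3]=[S+:2]/[O-:4].CNC(=O)[CH:7]=[CH2:5]>>CNC(=O)[C@@H:7]1[C@@H:3](C(C)C)[S:2][O:4][CH2:5]1`

`CC(C)/[CH:3]=[S+:2]/[O-:4].CN(C)C(=O)[CH:7]=[CH2:5]>>CC(C)[C@@H:3]1[S:2][O:4][CH2:5][C@H:7]1C(=O)N(C)C`

The pair shown is made of two reactions of a single class: from left to right as drawn, a 1,3-dipolar cycloaddition of a sulfine (a thiocarbonyl oxide) to an alkene each time.

The single change between the two structures lies on the amide nitrogen: the methylcarbamoyl member has a hydrogen where the dimethylcarbamoyl member has a second methyl group. On the left-hand side of each reaction stand two molecules. One is the sulfine, in which C3 carries an isopropyl group and a double bond to S2, and S2, formally positive, carries O4, formally negative. The other is the alkene, with the carbamoyl group on C7 and a methylene end at C5. On the right-hand side of each reaction stands one neutral molecule, a ring of five atoms in the order C3, S2, O4, C5, C7. Two bonds exist there that the left-hand side lacks: C3-C7 forms and O4-C5 forms. C3-S2 drops to a single bond. C7-C5 drops to a single bond. The formal charges on S2 and O4 are gone. The carbamoyl group stands on C7 on both sides, an atom whose bonds change. The changed position is further off: the carbonyl carbon stands between C7 and the amide nitrogen.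

What is compared throughout is the electronic reaction energy at B3LYP-D3(BJ)/def2-SVP; which member has the lower, that is the more negative, reaction energy is said only for differences above 1.0 kcal/mol; for both members the reaction energy is taken between the separate, relaxed molecules of the two sides, right-hand side less left-hand side; the same structures, those optimised in the gas phase, are used in both media.

In the gas phase the reaction energy of the methylcarbamoyl member is -46.7 kcal/mol and that of the dimethylcarbamoyl member -45.3 kcal/mol, so that the methylcarbamoyl member lies 1.4 kcal/mol lower.

In a conductor-like polarizable continuum model of toluene, -43.8 kcal/mol is computed as the reaction energy of the methylcarbamoyl member, -43.4 kcal/mol as that of the dimethylcarbamoyl member; with a difference of 0.4 kcal/mol no lower member is named.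

On paper, the dimethylcarbamoyl member's reaction forwards and the methylcarbamoyl member's backwards add up to an exchange, whose energy is the dimethylcarbamoyl member's reaction energy less the methylcarbamoyl member's.

From the gas phase to the conductor-like model of toluene, +2.9 kcal/mol is the shift of the methylcarbamoyl member's reaction energy and +1.9 kcal/mol that of the dimethylcarbamoyl member's; the difference between the two changes by 1.0 kcal/mol, from +1.4 kcal/mol to +0.4 kcal/mol.

The count for this class covers 480 pairs built from 376 reactions: this change of medium shifts a reaction energy by 1.8 kcal/mol and the difference within a pair by 0.3 kcal/mol, median sizes; in eight pairs out of ten the difference changes by at most 0.5 kcal/mol; for the 374 pairs that can be ranked in the gas phase, the ranking in the conductor-like model of toluene is the same in 364, reversed in none and too close to call in 10; this pair is part of that count.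

If a further pair from the class is to be judged, carry the difference in the gas phase over unchanged; eight times out of ten the difference in the conductor-like model of toluene lies within 0.5 kcal/mol of that; the lower member stays the lower in 364 of 374 pairs that can be ranked; one reaction energy alone shifts by 1.8 kcal/mol in the median, at least double the 0.3 kcal/mol of a difference; the accuracy of the continuum model is not what these counts test.

Carried over unchanged, this pair's difference would be off by 1.0 kcal/mol, outside the 0.5 kcal/mol allowed; the ranking that can be given in the gas phase, with the methylcarbamoyl member lower, is too close to call in the conductor-like model of toluene.

How often such an estimate holds was counted on some computed cases of the class; for further cases it may hold less often.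

The def2-SVP basis is too small for the bonds of oxidised sulfur. The gas-phase reaction energies are better taken from ωB97M-V/def2-TZVP, which on the same geometries gives -37.1 kcal/mol for the methylcarbamoyl member and -36.6 kcal/mol for the dimethylcarbamoyl member.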